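`COC[N:8]=[N+:6]=[N-:1].COC(OC)[C:7]#[CH:4]`

Question: what happens to the barrier and the transition state of this azide and alkyne cycloaddition when the methoxymethyl group on N8 is exchanged for an allyl group?

In `COC[N:8]=[N+:6]=[N-:1].COC(OC)[C:7]#[CH:4]>>COC[n:8]1[n:6][n:1][cH:4][c:7]1C(OC)OC`, N8 carries a methylene bearing a methoxy group, C7 carries the dimethyl acetal group, and C4 carries only hydrogen. N1 is the terminal nitrogen of the azide and N6 its central one. Two bonds form, N8-C7 and N1-C4. The product `COC[n:8]1[n:6][n:1][cH:4][c:7]1C(OC)OC` is a five-membered ring of three nitrogens and two carbons. The second member is `C=CC[N:8]=[N+:6]=[N-:1]` with the same alkyne `C#CC(OC)OC`, and its N8 carries a methylene bearing a vinyl group. The group on N8 is what varies: N8 is an atom that gains a bond, and both groups attach to it through a methylene.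

The forecaster reasoned that a saturated carbon between N8 and the methoxy or vinyl group would limit the influence to small inductive and through-space effects. The forecaster argued that the methoxy oxygen would withdraw electrons somewhat and that the barrier should go up slightly. A through-space contribution from the vinyl double bond at the transition state was expected to be minor. The forecaster concluded that the two barriers would come out about the same, with a marginal edge for the allyl azide.

What follows is electronic energy at ωB97M-V/def2-TZVP on geometries from B3LYP-D3(BJ)/def2-SVP in the gas phase, with each barrier counted from the separated molecules, wherever nothing else is named. The blind forecast that the two barriers would come out about the same does not hold: the barrier in electronic energy above the separated molecules at ωB97M-V/def2-TZVP//B3LYP-D3(BJ)/def2-SVP in the gas phase for the methoxymethyl member, 16.6 kcal/mol, is higher than that for the allyl member, 14.8 kcal/mol. The blind forecast of 0.6 kcal/mol for the gap between the two barriers in electronic energy above the separated molecules at ωB97M-V/def2-TZVP//B3LYP-D3(BJ)/def2-SVP in the gas phase came out 1.2 kcal/mol too small. Read from the methoxymethyl azide to the allyl azide, the barrier in electronic energy above the separated molecules at ωB97M-V/def2-TZVP//B3LYP-D3(BJ)/def2-SVP in the gas phase of the allyl member lies 1.8 kcal/mol below that of the methoxymethyl member.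

Now the two transition states, starting at the nitrogen that carries the group. For the bond at that nitrogen, the optimised structures have an N8-C7 distance of 2.19 Å at the transition state of the methoxymethyl member and an N8-C7 distance of 2.16 Å at the transition state of the allyl member. At the terminal nitrogen of the azide, N1-C4 at the transition state of the allyl member, 2.20 Å, is longer than that bond at the transition state of the methoxymethyl member, 2.16 Å. Within one structure, N8-C7 at the transition state of the allyl member, 2.16 Å, is shorter than N1-C4, 2.20 Å.

Distances are one measure of progress, and bond orders are the other. Bond orders are Wiberg bond orders in the IAO basis, at B3LYP-D3(BJ)/def2-SVP. N1-C4 and N8-C7 are about equally far along at the transition state of the methoxymethyl member, and N8-C7 and N1-C4 are about equally far along at the transition state of the allyl member. Setting the two members side by side, the two members are about the same in the mean share of their change in bond order that the two forming bonds have made and the synchronicity, all at the transition state. As for the place of the saddle point on the path, the transition state is early in both members.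

The step ends in the five-membered ring, and there the reaction energy in electronic energy between the separate, relaxed molecules of the two sides at ωB97M-V/def2-TZVP//B3LYP-D3(BJ)/def2-SVP in the gas phase for the allyl member, -80.2 kcal/mol, is lower than that for the methoxymethyl member, -77.0 kcal/mol. For comparison, the barrier in electronic energy above the separated molecules at B3LYP-D3(BJ)/def2-SVP in the gas phase for the allyl member, 7.7 kcal/mol, is lower than that for the methoxymethyl member, 10.2 kcal/mol.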